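On seeing `[C@@]12(C)[C@@H](CC[C@@](O2)(C)[CH:3]=[CH2:7])C(C)=CC[C@H]1C.C1CC([C:5]#[N+:2][O-:6])CCC1>>[C:5]1([CH2:7][C@@H:3]([O:6][N:2]=1)[C@@]1(CC[C@@H]2[C@@](C)(O1)[C@@H](CC=C2C)C)C)C1CCCCC1` the forecaster thought of a single step with both new bonds forming in it. This is a cycloaddition of a nitrile oxide to a terminal alkene. In the drawn substrate C3 and C7 make up the vinyl group, and in the cyclohexyl nitrile oxide C5 is bonded to N2 and N2 to O6. The forecaster was shown the drawings, the changing bonds, the method and what was asked, and no number.

What has to be known about the two new bonds? The forecaster reasoned that C5 should bond to the unhindered terminal methylene C7, while O6 should bond to the internal carbon C3. The forecaster expected carbon-carbon bond formation to run ahead of carbon-oxygen bond formation. The forecaster pictured C3 as a center beside a fully substituted ring carbon with a methyl group and the ring oxygen. That neighbour should hinder the approach of O6, and it should keep C3-O6 at the long end of the normal range. The forecaster pictured an early and moderately asynchronous transition state with C3-O6 longer than C7-C5. The forecaster reasoned that a reactive dipole and a strongly exothermic ring formation should favour such a structure.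

And what should the height depend on? The forecaster judged the main costs to be bending the linear dipole and beginning to pyramidalize the alkene carbons. The alkyl group on the dipole and the substitution on the alkene should each lower the barrier slightly. Dispersion contact between the two fragments should lower it further, and the hindrance near C3 should give part of that gain back. The forecaster assumed a purely electronic barrier with no entropy or thermal penalty.

The measure is gas-phase electronic energy, from the separate molecules. The energies and structures come from the neural network potential OrbMol v2. The potential was trained to match ωB97M-V with def2-TZVPD. A small network trained on related steps at the potential's target DFT level corrected geometries and energies alike. How high is the climb? The calculation arrives at a 12.3 kcal/mol barrier. The blind guess of 10.0 kcal/mol for the barrier proved 2.3 kcal/mol too low. How much energy separates the two sides? The step comes with a reaction energy of -50.3 kcal/mol between the separated, relaxed molecules of both sides. The barrier comes from one initial conformer.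

Next come the bonds. Charges and Wiberg bond orders stem from GFN2-xTB. What do the forming bonds show at the transition state? They carry a C7-C5 bond order of 0.27 in the transition structure and a C3-O6 bond order of 0.18. What of the bonds that the reactants bring along? The same structure has a C7-C3 bond order of 1.70 in the transition state, a C5-N2 bond order of 2.11 and an N2-O6 bond order of 1.35.

Distances remain to be asked about. Across the new carbon-carbon bond the computation gives a C7-C5 length of 1.51 Å at the end of the path and C7-C5 measuring 2.16 Å in the transition state. The guess of 2.21 Å for C7-C5 proved 0.05 Å too long. Turning to the carbon-oxygen bond, the optimised structures have C3-O6 measuring 1.45 Å at the path's end and C3-O6 measuring 2.31 Å in the transition state. The forecast of 2.42 Å for C3-O6 was 0.11 Å too long.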